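Start with what sits on and next to the reacting atoms in `[CH3:1][OH:9].C/[N:3]=[CH:8]/c1cccc(OC(F)(F)F)c1>>[CH2:1]=[O:9].C[NH:3][CH2:8]c1cccc(OC(F)(F)F)c1`. As drawn, from left to right, this step is an uncatalysed transfer of two hydrogens from an alcohol to an imine. The alcohol is methanol. C1 bears three hydrogens, H1 among them, and is bonded to O9, and O9 bears H9 and nothing else. This partner has no carbon group on either reacting atom. In the imine, the reacting pair is C8 and N3, joined by a double bond. N3 bears a methyl group and has no hydrogen of its own. C8 bears one hydrogen and is bonded directly to a six-membered benzene ring. That ring carries one further substituent, a trifluoromethoxy group, standing meta to the ring carbon bonded to C8. The group is attached to the ring through its oxygen, and its three fluorines sit on the carbon beyond that oxygen. None of its atoms is a reacting atom. Two bonds break, H1-C1 and O9-H9, and two bonds form, H1-C8 and H9-N3. The two hydrogens go to different atoms of the imine: H1 passes from carbon to carbon, and H9 passes from oxygen to nitrogen. C1-O9 rises to a double bond, and C8-N3 drops to a single bond. The products are formaldehyde, with C1 bearing two hydrogens and a double bond to O9, and a secondary amine. In the amine, N3 bears the former H9 beside its methyl group, and C8 is a methylene carbon holding H1 between N3 and the ring. On geometries from B3LYP-D3(BJ)/def2-SVP throughout: electronic energies in the gas phase, with barriers from the separated molecules. At M06-2X/def2-TZVP this step's barrier is 32.2 kcal/mol, at ωB97M-V/def2-TZVP 32.0 kcal/mol: a move by -0.2 kcal/mol. Its class, 50 steps computed alike, has a median of -0.2 kcal/mol for that change, with eight of ten from -0.7 kcal/mol to +0.2 kcal/mol: this step lies inside that span. Between M06-2X/def2-TZVP and ωB97M-V/def2-TZVP the class's median move is small, -0.2 kcal/mol: on a next step of this class computed alike it is the allowance that counts: 0.5 kcal/mol around the barrier at M06-2X/def2-TZVP with the median added, as in eight of ten or more of these steps. For this step too the sum came within the allowance: 32.0 kcal/mol, 0.0 kcal/mol from its barrier at ωB97M-V/def2-TZVP; with nothing added the two barriers lie 0.2 kcal/mol apart; this step is itself among the 50 steps counted.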